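The first thought on seeing the structures goes to the ring that holds the sulfur: `C[C@H:9]1[CH:5]=[C:2](c2ccncc2)[CH2:8][S:1]1(=O)=O>>C/[CH:9]=[CH:5]\[C:2](c1ccncc1)=[CH2:8].O=[S:1]=O`. That ring has five members: S1, C9, C5, C2 and C8. Sulfur carries two oxygens, C9 bears a methyl group and C2 bears a pyridyl group. In the ring, the double bond joins C5 and C2. On the right stand a diene, with its double bonds between C9 and C5 and between C2 and C8, and sulfur dioxide. Two bonds break, C9-S1 and C8-S1.

The step drawn here, read from left to right, is a cheletropic loss of sulfur dioxide from a 3-sulfolene to a diene.

What would somebody expect who sees only these drawings? The forecaster reasoned that both carbon-sulfur bonds would lengthen in a single transition state. The methyl group on C9 should stabilize radical or cationic character at that carbon as its bond to sulfur weakens, so C9-S1 should stretch further than C8-S1. The pyridyl group on C2 should conjugate with the forming diene and bring the barrier down a little from that of the unsubstituted parent. The cis methyl group on the product double bond might push the barrier up slightly, but the forecaster judged that conjugation and alkyl substitution would outweigh this. The barrier should then sit a little below that of the parent. The forecaster pictured a central transition state.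

How long are the two carbon-sulfur bonds at the saddle point? Take the bond to the carbon that bears the methyl group. The path opens with a C9-S1 distance of 1.85 Å at the reactant end of the path and reaches a C9-S1 distance of 2.50 Å at the transition state. The forecast of 2.50 Å for C9-S1 was exactly right, which counts as a hit.

The other bond joins sulfur to the methylene end of the future diene. Here the computed path runs from a C8-S1 distance of 1.83 Å at the reactant end of the path to a C8-S1 distance of 2.20 Å at the transition state. The forecast of 2.35 Å for C8-S1 was 0.15 Å too long, which counts as a hit.

What happens to the carbon frame on the way? By bond order is meant the Wiberg bond order in the IAO basis, by charge the IAO charge, at B3LYP-D3(BJ)/def2-SVP. In the drawings, C9-C5 and C2-C8 rise to double bonds, and C5-C2 drops to a single bond. The saddle point carries a bond order of 1.42 for C9-C5 at the transition state, a bond order of 1.30 for C2-C8 and a bond order of 1.43 for C5-C2.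

And the sulfur atom itself? On S1 the calculation pairs a charge of 1.90 e on S1 at the reactant end of the path with a charge of 1.49 e on S1 at the transition state.

How far have the two breaking bonds come? The saddle point holds a bond order of 0.25 for C9-S1 and a bond order of 0.41 for C8-S1. C9-S1 stands at 68% of its change in bond order, and C8-S1 stands at 46% of its change in bond order. The two breaking bonds have made 57% of their change in bond order on average. The computed structure has a synchronicity of 0.81 at the transition state. The blind forecast that the transition state would be central holds: the saddle point is central.

That leaves the energy, and the question of how high the climb is. The level is ωB97M-V/def2-TZVP//B3LYP-D3(BJ)/def2-SVP in the gas phase and the energies are given in enthalpy, unless something else is named; a barrier is counted from the reactant at its lowest located minimum. Between the two sides of the drawn equation stands a reaction energy of 17.6 kcal/mol in enthalpy between the separate, relaxed molecules of the two sides at ωB97M-V/def2-TZVP//B3LYP-D3(BJ)/def2-SVP in the gas phase. The saddle point itself comes out with a barrier of 36.2 kcal/mol in enthalpy above the reactant at its lowest located minimum at ωB97M-V/def2-TZVP//B3LYP-D3(BJ)/def2-SVP in the gas phase. The blind forecast of 31.0 kcal/mol for the barrier in enthalpy above the reactant at its lowest located minimum at ωB97M-V/def2-TZVP//B3LYP-D3(BJ)/def2-SVP in the gas phase was 5.2 kcal/mol too low.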